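`N[O:6][CH2:9][CH:8](N)[NH:5]N`

The ring of four atoms in which the bonds change, C8, N5, C9 and O6 in that order, belongs to the saddle point of the step `N[O:6][CH2:9][CH:8](N)[NH:5]N>>N[O:6][CH:8](N)[CH2:9][NH:5]N`. This step is classed by the bonds that change in it: a carbon-nitrogen bond forms, a carbon-oxygen bond forms, a carbon-nitrogen bond breaks and a carbon-oxygen bond breaks; the other members are steps that start from one molecule, taken from two public data sets and computed anew, that share this pattern. For the class it counts which bonds change and which of them share an atom, nothing else in the molecule; no member has more than 9 non-hydrogen atoms. The reactant is a neutral open chain, all of single bonds, built on the two neighbouring carbons C8 and C9. C9 is a methylene carbon, and its heteroatom substituent is O6. O6 belongs to an aminooxy group: it is bonded to C9 and to a terminal amino nitrogen. C8 carries one hydrogen and two nitrogen substituents, an amino group and N5. N5 is the inner nitrogen of a hydrazinyl group: it bears one hydrogen and is bonded to C8 and to a terminal amino nitrogen. The oxygen and the inner hydrazinyl nitrogen therefore stand on adjacent carbons. C9-O6 breaks and C8-N5 breaks; C9-N5 forms and C8-O6 forms. Two bonds break and two form, and each of the four is a single bond between carbon and a heteroatom. The product is a neutral open chain with the new bonds C9-N5 and C8-O6: C9 bears two hydrogens and N5, and C8 bears one hydrogen, the amino group and O6, with nitrogen and oxygen on one carbon. B3LYP-D3(BJ)/def2-SVP for energies, geometries and harmonic frequencies alike, an ideal gas at 298.15 K and 1 atm; in this class one molecule passes through the saddle point, and barriers count from the minimum at the reactant end of the path. A free energy of activation holds more than the electronic barrier: the changes in zero-point energy and thermal enthalpy, and the entropy change times minus the temperature. For this step the calculation gives 70.4 kcal/mol in electronic energy and 66.5 kcal/mol in free energy: its correction is -3.9 kcal/mol. Taken alone the entropy term amounts to -0.2 kcal/mol; with one molecule, translation is kept and rotation nearly so, and what changes is vibration. -4.1 kcal/mol is the median correction over 104 of the class's steps, and -5.5 kcal/mol to -2.4 kcal/mol holds four in five of them; the step told here lies inside that range. Taking 4.1 kcal/mol off the electronic barrier of each of these steps gave the one in free energy to within 1.7 kcal/mol in at least four cases in five: the margin to keep. Tried on this step: 70.4 kcal/mol with 4.1 kcal/mol taken off comes to 66.3 kcal/mol; the calculation gives 66.5 kcal/mol: 0.2 kcal/mol off, inside the margin.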